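A: What happens to this diazo ketone when it gives up its nitrogen, and how high is the barrier?

B: Let us start from the drawing, patiently, atom by atom: `O=[C:2]([CH:4]=[N+:8]=[N-:7])[CH2:5]CC(F)F>>[N:7]#[N:8].O=[C:2]=[CH:4][CH2:5]CC(F)F`. On the left, C4 carries one hydrogen and the diazo group. N8 is the nitrogen bonded to C4, and N7 is the terminal nitrogen. As drawn, N8 bears a formal plus charge and N7 a formal minus charge. Next to C4 stands the carbonyl carbon C2, which holds the oxygen and also C5. C5 is the methylene end of a chain, and along that chain come a second methylene and then a carbon with two fluorines and a hydrogen.

Now look at the right-hand side. N7 and N8 have gone off as dinitrogen, a neutral molecule with a triple bond. C2 holds only the oxygen and C4, with a double bond to each, and this is a ketene. C4 still has its hydrogen, but its other neighbour has changed: N8 is gone, and C5 stands in its place. So the chain has moved from the carbonyl carbon to the neighbouring carbon. Reading the two sides against each other, C5-C4 forms, while C5-C2 breaks and C4-N8 breaks. C2-C4 rises to a double bond in the same step. The far end of the chain, with its two fluorines, is drawn alike on both sides, and none of its bonds changes.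

That is what the drawing gives us. The height of the pass between these two ends has to come from a calculation of the saddle point.

Each number in a solvent rests on single points at the gas-phase geometries, in electronic energy at B3LYP-D3(BJ)/def2-SVP, and is set against the gas phase; the barrier is counted from the minimum at the reactant end of the path; up to 0.5 kcal/mol counts as about the same. The calculation gives this step a barrier of 45.1 kcal/mol in the gas phase. Acetonitrile lowers the barrier by 0.9 kcal/mol in the conductor-like model and lowers it by 0.2 kcal/mol in SMD: the second counts as about the same as in the gas phase. Toluene lowers the barrier by 0.5 kcal/mol in the conductor-like model and raises it by 0.7 kcal/mol in SMD: the first counts as about the same as in the gas phase. In the conductor-like model the barrier comes out about the same in acetonitrile and in toluene: 0.4 kcal/mol apart. The charges are IAO charges. The labelled atoms are, as drawn, the carbonyl carbon C2, the diazo carbon C4, the methylene carbon C5 and the two nitrogens N7 and N8, and at them C5-C4 forms, C5-C2 and C4-N8 break, C2-C4 rises to a double bond and N8-N7 rises to a triple bond. Signs aside, the labelled atoms bear 0.36 e less charge at the transition state than at the reactant end of the path. In every 100 steps computed alike whose labelled atoms bear over 0.10 e less charge, signs aside, at the transition state, acetonitrile in the conductor-like model lowers the barrier in 31, raises it in 33 and leaves it about the same in 36: this step belongs to the 31 with the lower barrier; in SMD acetonitrile leaves this step's barrier about the same. This step's gas-phase barrier is better taken from ωB97M-V/def2-TZVP, which on the same geometries gives 34.9 kcal/mol.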